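Question: which bonds change between the labelled atoms in `COc1ccccc1[C:2]1=[C:8](Cl)[CH2:6][O:1][C:3](=O)[CH2:4]1>>COc1ccccc1[C:2]([C:8](Cl)=[CH2:6])=[CH2:4].O=[C:3]=[O:1]`, and what does each reacting atom bear at the end of the step?

C2 carries a phenyl ring with a methoxy group on the ring carbon adjacent to the point of attachment, and C8 carries a chlorine atom. These two carbons are joined by a double bond. C6 and C4 are methylene carbons: C6 is bonded to C8 and O1, and C4 is bonded to C2 and C3. C3 is a carbonyl carbon bonded to O1 and C4, and with O1 it makes up the ester group. Counting from C2 through C8, C6, O1 and C3 to C4 and back to C2 gives a ring of six atoms in `COc1ccccc1C1=C(Cl)COC(=O)C1`, and the ester group is part of that ring.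

As drawn, from left to right, this step is a retro-hetero-Diels-Alder loss of carbon dioxide from a 3,6-dihydro-2-pyranone to a diene.

The bonds that break are C4-C3 and C6-O1, both single bonds of the ring as drawn, and each has a methylene carbon at one end. These two breaks divide the ring into two fragments: one holds C4, C2, C8 and C6, and the other holds C3, O1 and the carbonyl oxygen. Within the carbon fragment, C4-C2 rises to a double bond, C8-C6 rises to a double bond, and C2-C8 drops to a single bond. In the other fragment, O1-C3 rises to a double bond. The six-membered ring is gone. The new diene `[CH2:6]=[C:8](Cl)[C:2](=[CH2:4])c1ccccc1OC` has C4 and C6 as methylene ends, with the methoxyphenyl ring on C2 and the chlorine atom on C8. The new `O=[C:3]=[O:1]` has C3 doubly bonded to O1 and to the carbonyl oxygen.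

B3LYP-D3(BJ)/def2-SVP for energies, geometries and harmonic frequencies alike, an ideal gas at 298.15 K and 1 atm; in this class one molecule passes through the saddle point, and barriers count from the reactant at its lowest located minimum.

From electronic to Gibbs free energy a barrier adds three changes: zero-point energy, thermal enthalpy, and entropy times minus the temperature.

In electronic energy 39.5 kcal/mol, in free energy 37.5 kcal/mol: this reaction's correction comes to -2.0 kcal/mol.

491 reactions counted for the class: a median correction of -2.2 kcal/mol, four in five between -2.9 kcal/mol and -1.4 kcal/mol; here it lies inside that range.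

Among these reactions a correction of -2.2 kcal/mol brought the electronic barrier to the one in free energy, within a margin of 0.8 kcal/mol, in at least four cases in five.

Here: 39.5 kcal/mol less 2.2 kcal/mol leaves 37.3 kcal/mol, against 37.5 kcal/mol computed: 0.2 kcal/mol apart, inside the margin. This step's electronic barrier is better taken from ωB97M-V/def2-TZVP, which on the same geometries gives 46.9 kcal/mol.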